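The forecaster could see two drawn structures, the bonds that change between them, and the kind of calculation that was to be done. It could see nothing that the calculation itself delivers. The reactant is `CC(=O)N(C)C=O`, with labels `C[C:9](=[O:1])[N:5](C)[CH:3]=O`, and the product is `C/[N:5]=[C:9](\C)[O:1][CH:3]=O`. In the reactant N5 carries a methyl group, the formyl carbon C3 and the acetyl carbon C9, and C9 holds O1 by a double bond. In the product the formyl group stands on O1. C3-O1 forms and N5-C3 breaks. In the drawn structures N5-C9 rises to a double bond and C9-O1 drops to a single bond. The atoms O1, C9, N5 and C3 close a ring of four atoms at the transition state.

From this the forecaster reasoned that C3 would have to bridge nitrogen and oxygen across that small ring. It reasoned that the migrating carbon would hold two stretched partial bonds at once and that the ring angles would be compressed. The stabilisation of the amide unit was expected to be given up on the way to the saddle point. The forecaster judged the formyl group to be a good migrant, but it thought that nothing in the molecule would offer real help. A costly shift was therefore expected. The two partial bonds should, in the forecaster's view, be about balanced against each other. On the position of the saddle point the forecaster concluded that it would be central.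

The geometry comes next. The calculation starts from N5-C3 measuring 1.40 Å at the reactant end of the path and ends with C3-O1 measuring 1.37 Å at the product end of the path. Between these ends, the path runs in one stage, and along the path N5-C3 and C3-O1 change together. At the saddle point the calculation gives 1.68 Å for C3-O1 and 1.84 Å for N5-C3 at the transition state, with a single imaginary frequency of 354i cm-1. The motion along that mode can be divided between the two bonds: of the stretching of the two forming and breaking bonds in the imaginary mode, C3-O1 makes up 51%, and of the stretching of the two forming and breaking bonds in the imaginary mode, N5-C3 makes up 49%.

Lengths alone do not say how much bonding is present, and a second measure is needed; by bond order is meant the Wiberg bond order in the IAO basis, by charge the IAO charge, at B3LYP-D3(BJ)/def2-SVP. The calculation finds a C3-O1 bond order of 0.55 at the transition state and an N5-C3 bond order of 0.47. For the remaining two ring bonds it finds an N5-C9 bond order of 1.56 and a C9-O1 bond order of 1.27. Expressed as progress, the two forming and breaking bonds have made 56% of their change in bond order on average. The charges on the migrating carbon are C3 with a charge of 0.31 e at the reactant end of the path and C3 with a charge of 0.38 e at the transition state.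

The question of cost remains. For the energies a convention applies: unless something else is named, an energy here is an electronic energy at ωB97M-V/def2-TZVP on geometries from B3LYP-D3(BJ)/def2-SVP in the gas phase, and a barrier is counted from the minimum at the reactant end of the path. The calculation gives a barrier of 39.9 kcal/mol in electronic energy above the minimum at the reactant end of the path at ωB97M-V/def2-TZVP//B3LYP-D3(BJ)/def2-SVP in the gas phase. For the step as a whole it gives a reaction energy of 19.8 kcal/mol in electronic energy between the minima at the two ends of the path at ωB97M-V/def2-TZVP//B3LYP-D3(BJ)/def2-SVP in the gas phase.

The guesses can now be taken one at a time. On the place of the saddle point along the path, the blind forecast that the transition state would be central holds: the transition state is central. On the bond to oxygen, the blind forecast of 1.82 Å for C3-O1 at the transition state came out 0.14 Å too long, which counts as a hit. On the bond to nitrogen, the forecast of 1.72 Å for N5-C3 came out 0.12 Å too short, which counts as a hit. On the energy, the blind forecast of 37.0 kcal/mol for the barrier in electronic energy above the minimum at the reactant end of the path at ωB97M-V/def2-TZVP//B3LYP-D3(BJ)/def2-SVP in the gas phase came out 2.9 kcal/mol too low.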